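`Br[c:6]1[cH:4][cH:8]o[cH:1]1.O=C[CH:9]=[CH2:7]`

Which groups sit on the reacting atoms? One partner is `Br[c:6]1[cH:4][cH:8]o[cH:1]1`, a five-membered ring with its oxygen between C1 and C8. Bromine stands on C6, right next to C1, and C1 and C8 are the two ring carbons that take up new bonds. The other partner is an alkene with a methylene end, C7, and a substituted end, C9. The group that varies stands directly on C9, an atom that gains a bond: formyl in `[CH2:7]=[CH:9]C=O` and methoxycarbonyl in `[CH2:7]=[CH:9]C(=O)OC`. In both reactions C8-C7 forms and C1-C9 forms, C7-C9 drops to a single bond, and C4-C6 rises to a double bond, with the bromine remaining on C6.

What should the change do to the barrier? From the structures one would expect the pull of the carbonyl group on C7-C9 to be what matters. The forecaster reasoned that the methoxy oxygen of the ester group would give electron density back to the carbonyl and blunt that pull. It reasoned that the formyl group should offer a lower-lying empty orbital and should also be the smaller group. The forecaster concluded that the formyl member would have the lower barrier, with a clear gap between the two.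

Unless something else is named, an energy here is an electronic energy at ωB97M-V/def2-TZVP on geometries from B3LYP-D3(BJ)/def2-SVP in the gas phase, and a barrier is counted from the separated molecules. On the order of the two barriers, the blind forecast that the formyl member would have the lower barrier does not hold: the barrier in electronic energy above the separated molecules at ωB97M-V/def2-TZVP//B3LYP-D3(BJ)/def2-SVP in the gas phase for the methoxycarbonyl member, 16.7 kcal/mol, is lower than that for the formyl member, 17.8 kcal/mol. The blind forecast of 2.0 kcal/mol for the gap by which the formyl member would lie below the other, both barriers taken in electronic energy above the separated molecules at ωB97M-V/def2-TZVP//B3LYP-D3(BJ)/def2-SVP in the gas phase, came out 3.1 kcal/mol too large. In the calculation, the barrier in electronic energy above the separated molecules at ωB97M-V/def2-TZVP//B3LYP-D3(BJ)/def2-SVP in the gas phase of the methoxycarbonyl member lies 1.1 kcal/mol below that of the formyl member.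

What happens at each transition state? Charges are IAO charges and bond orders are Wiberg bond orders in the IAO basis, at B3LYP-D3(BJ)/def2-SVP. The varied group stands on C9, so the bond to ask about next is the one that C9 makes to the ring.

How far has C1-C9 come? Side by side, the share of its change in bond order that C1-C9 has made at the transition state of the methoxycarbonyl member, 34%, is larger than that at the transition state of the formyl member, 24%.

The other new bond joins the methylene end to the carbon beside the ring oxygen. For this bond, C8-C7 has covered 59% of the way to its product bond order at the transition state of the formyl member, and C8-C7 has covered 54% of the way to its product bond order at the transition state of the methoxycarbonyl member. Between the two new bonds, at the transition state of the formyl member, C1-C9 is less advanced than C8-C7. Along the path, the transition state is central in both members.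

What charge sits on the reacting carbons? The two members are about the same in the charge on C8, the charge on C1 and the charge on C9, all at the transition state. For the methylene end of the alkene, the calculation has C7 with a charge of -0.24 e at the transition state of the formyl member and C7 with a charge of -0.26 e at the transition state of the methoxycarbonyl member.

Where does each step end? The reaction energy in electronic energy between the separate, relaxed molecules of the two sides at ωB97M-V/def2-TZVP//B3LYP-D3(BJ)/def2-SVP in the gas phase for the formyl member, -14.6 kcal/mol, is higher than that for the methoxycarbonyl member, -17.5 kcal/mol.

And the barriers from the geometry optimisation itself? The barrier in electronic energy above the separated molecules at B3LYP-D3(BJ)/def2-SVP in the gas phase for the formyl member, 12.6 kcal/mol, and that for the methoxycarbonyl member, 12.6 kcal/mol, are about the same.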